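How far along its path has this step come at its saddle point, and how does that stand among the steps of its kind?

Begin at the reactant end of the path, before any bond has started to change, with both molecules as drawn on the left of this line: `COC(=O)C[C:6]#[N+:1][S-:4].CCS[CH:2]=[CH2:7]>>CCS[C@@H:2]1[C:6](CC(=O)OC)=[N:1][S:4][CH2:7]1`. As drawn, from left to right, this step is a 1,3-dipolar cycloaddition of a nitrile sulfide to an alkene.

Let us read the left side slowly, one molecule at a time. The nitrile sulfide is `COC(=O)C[C:6]#[N+:1][S-:4]`. Its three reacting atoms form the chain C6, N1, S4. C6 is joined to N1 by a triple bond, N1 carries a formal positive charge, and S4, at the other end of the chain, carries a formal negative charge, so the molecule as a whole is neutral. N1 and S4 bear no further group. C6 bears a methylene group, and that methylene carries a methyl ester, which places the ester group one carbon away from C6.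

The alkene is `CCS[CH:2]=[CH2:7]`. C2 and C7 are joined by a double bond. C2 carries one hydrogen and the sulfur of an ethylthio group. C7 is a methylene end with two hydrogens and no other group. The two ends of this alkene therefore differ: one bears a sulfur, the other bears only hydrogens.

Now the right side, `CCS[C@@H:2]1[C:6](CC(=O)OC)=[N:1][S:4][CH2:7]1`. The product holds a five-membered ring of three carbons, one nitrogen and one sulfur. Trace it by its labels: C2, C6, N1, S4, C7 and back to C2. Two bonds form, C6-C2 and S4-C7. So the carbon end of the nitrile sulfide is joined to the alkene carbon that bears the ethylthio group, and the sulfur end is joined to the methylene end. No bond breaks outright. C6-N1 drops to a double bond, and C2-C7 drops to a single bond. The nitrogen-sulfur bond is drawn single on both sides, and neither N1 nor S4 carries a formal charge in the product. C2 is drawn with a defined configuration there, with its hydrogen and its ethylthio group still in place. The ester group and the ethylthio group come through unchanged, and they now stand on the neighbouring ring carbons C6 and C2, the ester group through its methylene.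

A bond's progress is the share made of its change in Wiberg bond order from end to end of the path; the energies, electronic, in the gas phase, at B3LYP-D3(BJ)/def2-SVP, count from the complex of the two partners. 12.8 kcal/mol up to the saddle point, -36.9 kcal/mol from end to end of the path. The saddle point has C6-C2 at 2.20 Å (bond order 0.31) and S4-C7 at 2.70 Å (bond order 0.29). On the mean the two forming bonds have come 30% of their way at the saddle point; the 410 steps of its class computed alike show a median of 27%, eight of ten between 22% and 32%: this step lies inside that span. These steps split at their median reaction energy, -33.6 kcal/mol: the more downhill half has its saddle points at a median of 26%, the other half at 29%: in this class the bonds have come less far at the saddle points of the more downhill steps; this step is of the more downhill half. Three classes, computed alike and ordered by their median reaction energies, each with that median and, behind it, the median of how far the bonds have come at its saddle points: this step's class, 410 steps: -33.6 kcal/mol, 27%; a 1,3-dipolar cycloaddition of a diazo compound to an alkene, 657 steps: -23.3 kcal/mol, 34%; a 1,3-shift of a silyl group from nitrogen to oxygen, 46 steps: +9.2 kcal/mol, 51%. On the same geometries the more reliable ωB97M-V/def2-TZVP puts this step's reaction energy about 6 kcal/mol lower than B3LYP-D3(BJ)/def2-SVP does, which would make it about -43 kcal/mol. At ωB97M-V/def2-TZVP the median reaction energy for this step's class would be about -44 kcal/mol in place of -33.6 kcal/mol. At ωB97M-V/def2-TZVP the median reaction energy for the 1,3-dipolar cycloaddition of a diazo compound to an alkene would be about -31 kcal/mol in place of -23.3 kcal/mol.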